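The nitro member runs as `C/[N:4]=[CH:3]/[C:7]([N+](=O)[O-])=[CH:8]\[O:5][C:6](C)=O>>C[N:4](/[CH:3]=[C:7](/[N+](=O)[O-])[CH:8]=[O:5])[C:6](C)=O`, the trifluoromethoxy member as `C/[N:4]=[CH:3]/[C:7](OC(F)(F)F)=[CH:8]\[O:5][C:6](C)=O>>C[N:4](/[CH:3]=[C:7](/OC(F)(F)F)[CH:8]=[O:5])[C:6](C)=O`. Read from left to right, both reactions drawn here are of one class: each is a 1,5-shift of an acyl group from oxygen to nitrogen.

The single change between the two structures is the group on C7: the nitro member carries a nitro group there, bonded through its nitrogen, and the trifluoromethoxy member a trifluoromethoxy group, bonded through its oxygen. Each reactant is an open chain of five atoms, N4, C3, C7, C8 and O5, with a methyl group on N4 and an acetyl group on O5, whose carbonyl carbon is C6. N4 is double-bonded to C3, and C7 to C8. In both reactions the acetyl group passes from one end of the chain to the other: the new bond N4-C6 forms and O5-C6 breaks. Along the chain, N4-C3 drops to a single bond, C3-C7 rises to a double bond, C7-C8 drops to a single bond, and C8-O5 rises to a double bond. The changed group stands on C7, in the middle of the chain, next to C3 and C8 and two bonds from N4 and from O5; no bond to C7 forms or breaks. Each product is an amide with the methyl and acetyl groups on N4 and an aldehyde carbon, C8, on C7.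

The kind of energy and the medium stay the same throughout: electronic energy, in the gas phase; both members' barriers are counted from the reactant at its lowest located minimum; two barriers that lie 1.0 kcal/mol or less apart count as too close to call; no structure is optimised anew for either level: the geometries are those of B3LYP-D3(BJ)/def2-SVP. At B3LYP-D3(BJ)/def2-SVP one finds a barrier of 5.0 kcal/mol for the nitro member and of 11.8 kcal/mol for the trifluoromethoxy member: the two lie 6.8 kcal/mol apart, and the nitro member has the lower barrier. For the nitro member the barrier at ωB97M-V/def2-TZVP is 7.9 kcal/mol, for the trifluoromethoxy member it is 14.7 kcal/mol; between the two lies a gap of 6.8 kcal/mol, the nitro member being the lower. With the change of level the nitro member's barrier moves by +2.9 kcal/mol and the trifluoromethoxy member's by +2.9 kcal/mol: taken as the trifluoromethoxy member's barrier less the nitro member's, the gap is +6.8 kcal/mol before the change and after, the same to the tenth. For the 171 pairs counted in this class, which 150 reactions make up, the same change of level moves a barrier by 2.8 kcal/mol in the median and a pair's gap by 0.5 kcal/mol, sizes without sign; eight of ten gaps move by 1.2 kcal/mol or less; of the 103 pairs whose gap is called at B3LYP-D3(BJ)/def2-SVP, the order at ωB97M-V/def2-TZVP is the same in 93, the reverse in none and too close to call in 10; this pair is among those counted. Turning to a further pair of the class, the gap at B3LYP-D3(BJ)/def2-SVP stands for the gap at ωB97M-V/def2-TZVP, give or take 1.2 kcal/mol in eight cases of ten; against a gap's 0.5 kcal/mol, a barrier's own median move is 2.8 kcal/mol: twice as much or more; none of these numbers says how accurate either level is. Here the gap moves by 0.0 kcal/mol, which is within the allowance of 1.2 kcal/mol; the nitro member has the lower barrier at B3LYP-D3(BJ)/def2-SVP and at ωB97M-V/def2-TZVP alike: the order holds.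

How often such an estimate holds was counted on some computed cases of the class; for further cases it may hold less often.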